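In `CC(=O)O[C@:1]1(C)[CH2:3][CH:2]=[N:7]1>>CC(=O)O/[C:1](C)=[N:7]/[CH:2]=[CH2:3]`, the acetoxy member, we have one bond to break, C3-C1, and none to make. Around it the drawing rearranges: C3-C2 rises to a double bond, N7-C1 rises to a double bond, and C2-N7 drops to a single bond. The reactant is a ring of four atoms, and it opens into a chain.

Now we change one thing. In `C[C@@:1]1(c2ccccc2Cl)[CH2:3][CH:2]=[N:7]1>>C/[C:1](c1ccccc1Cl)=[N:7]\[CH:2]=[CH2:3]`, the 2-chlorophenyl member, the ring and the methyl group stay, and the acetoxy group has given way to the 2-chlorophenyl group. The group that varies stands on C1, an atom that loses a bond. In the acetoxy member an oxygen is attached to C1, and in the 2-chlorophenyl member a ring carbon is attached to it. N7 and C3 are the neighbours of C1 in the ring, and C2 stands across the ring from it.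

What does this one change do to the barrier? Does the breaking bond stand at another point at the transition state? Does the step end at another energy?

We take the height of the barrier to begin with. Here the level is ωB97M-V/def2-TZVP//B3LYP-D3(BJ)/def2-SVP in the gas phase, energies are told in electronic energy and a barrier is measured from the reactant at its lowest located minimum, save where something else is named. In the calculation, from the acetoxy member to the 2-chlorophenyl member the barrier in electronic energy above the reactant at its lowest located minimum at ωB97M-V/def2-TZVP//B3LYP-D3(BJ)/def2-SVP in the gas phase goes up by 5.8 kcal/mol, from 33.3 kcal/mol to 39.1 kcal/mol.

Now we look inside each transition state, and the bond to ask about is C3-C1, the one that leaves C1 itself. By bond order is meant the Wiberg bond order in the IAO basis, at B3LYP-D3(BJ)/def2-SVP. How far has C3-C1 come with an oxygen on C1, and how far with a ring carbon there? Computed side by side, the share of its change in bond order that C3-C1 has made at the transition state of the acetoxy member, 50%, and that at the transition state of the 2-chlorophenyl member, 50%, are about the same. And where do the two saddle points stand on the path? For the path as a whole, the transition state is central in both members.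

Then we go to the end of the step, where the ring is gone and each member stands as an open chain. For these chains, the reaction energy in electronic energy between the reactant and the product, each at its lowest located minimum at ωB97M-V/def2-TZVP//B3LYP-D3(BJ)/def2-SVP in the gas phase for the acetoxy member, -4.7 kcal/mol, is lower than that for the 2-chlorophenyl member, -2.4 kcal/mol.

One last look goes back to the two barriers, and we set this pair beside the one we began with: the barrier in electronic energy above the reactant at its lowest located minimum at B3LYP-D3(BJ)/def2-SVP in the gas phase for the 2-chlorophenyl member, 34.4 kcal/mol, is higher than that for the acetoxy member, 28.8 kcal/mol.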